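Take the bonds to be made and broken in `C[CH:3]=[C:1]=O.CC(C)(C)C[CH:8]=[O:9]>>CC(C)(C)C[C@H:8]1[C@H:3](C)[C:1](=O)[O:9]1`, and read them off the labelled atoms C1, C3, C8 and O9. As drawn, from left to right, this step is a [2+2] cycloaddition of a ketene with a carbonyl compound to a beta-lactone.

What are the two molecules? One is the ketene `C[CH:3]=[C:1]=O`: C3 is double-bonded to C1, and C1 is double-bonded to an oxygen that carries no label. The other is the aldehyde `CC(C)(C)C[CH:8]=[O:9]`, whose carbonyl group is made of C8 and O9.

Which bonds are new? There are two of them. C3-C8 forms, joining the methyl-bearing carbon of the ketene to the carbonyl carbon of the aldehyde. C1-O9 forms, joining the central carbon of the ketene to the oxygen of the aldehyde. And what has to give way? C3-C1 drops to a single bond, and C8-O9 drops to a single bond. Nothing is lost outright here, as both of these atom pairs stay joined.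

What do the reacting atoms carry? C3 has a methyl group and a hydrogen. C8 has a hydrogen and a methylene group, and that methylene bears a tert-butyl group. C1 has its unlabelled oxygen, and O9 has no substituent at all.

What do you get in the product? You get one new four-membered ring of C1, C3, C8 and O9, with the unlabelled oxygen on C1 as a ring carbonyl group, and with C3 and C8 each drawn as a stereocentre.

Both barriers are electronic energies in the gas phase, counted from the separated molecules, on geometries from B3LYP-D3(BJ)/def2-SVP. At M06-2X/def2-TZVP this step's barrier is 23.2 kcal/mol, at ωB97M-V/def2-TZVP 22.1 kcal/mol: a move by -1.1 kcal/mol. Among the 357 steps of its class computed alike the median move is -0.9 kcal/mol; between -1.3 kcal/mol and 0.0 kcal/mol lie eight of ten: this step lies inside that span. In eight of ten or more of these steps the class's median, added to the barrier at M06-2X/def2-TZVP, gave the barrier at ωB97M-V/def2-TZVP to within 0.9 kcal/mol: on a next step of the class computed alike allow for that much. Held against this step: the sum, 22.3 kcal/mol, lies 0.2 kcal/mol from the barrier at ωB97M-V/def2-TZVP, 22.1 kcal/mol: inside the allowance.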